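`O=C[C:9]1=[CH:8][CH:5]=[CH:7][C@H:6]1[SiH3:2]`

Draw the ring and put your finger on C6. The ring has five carbons, and C6 is the one saturated carbon among them, carrying the silyl group and a single hydrogen. One neighbour of C6 is C9, which carries the formyl group and has no hydrogen. C9 is doubly bonded to C8. The other neighbour of C6 is C7, which is doubly bonded to C5. C8, C5 and C7 each carry one hydrogen and nothing else. So the silyl group and the formyl group start out on adjacent ring carbons.

The step as drawn is `O=C[C:9]1=[CH:8][CH:5]=[CH:7][C@H:6]1[SiH3:2]>>O=C[C@:9]1([SiH3:2])[CH:8]=[CH:5][CH:7]=[CH:6]1`.

As drawn, from left to right, this step is a [1,5]-sigmatropic shift of a silyl group around a cyclopentadiene ring.

Reading the two sides against each other, Si2-C9 forms and Si2-C6 breaks. On the right-hand side C9 carries both the silyl group and the formyl group, and it is now the saturated ring carbon. The hydrogen on C6 stays on C6, and silicon keeps its three hydrogens. The formyl group keeps its carbon-oxygen double bond on both sides, and the ring stays five-membered. The double bonds of the ring do shift: C6-C7 rises to a double bond and C8-C5 rises to a double bond, while C9-C8 drops to a single bond and C5-C7 drops to a single bond.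

The forecaster worked from these drawings alone. The forecaster assumed that silyl groups should move around such rings with ease. The forecaster reasoned that silicon would be large and polarizable enough to bond to both ring carbons at once in the transition state. The formyl group should give up part of its conjugation with the diene as C9 turns tetrahedral, and that loss should raise the barrier somewhat. The forecaster concluded that the barrier would lie slightly above that of a plain silyl shift on such a ring.

The forecaster reasoned that the silyl-bearing product should be less stable than the conjugated reactant. It concluded that the transition state would be late. It expected Si2-C6 to loosen first and Si2-C9 to lag slightly. It also expected a single continuous stage through one transition state, since the silyl bridge should be a saddle point and no minimum.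

Now for the calculation. What follows is electronic energy at B3LYP-D3(BJ)/def2-SVP in the gas phase wherever nothing else is named, with each barrier counted from the minimum at the reactant end of the path. The bond orders are of Wiberg's kind, in the IAO basis and the charges are IAO charges.

What to watch all along is where silicon stands between C6 and C9, and how much bond it has to each. At 1% of the stretch of the path in which the bonds change the electronic energy at B3LYP-D3(BJ)/def2-SVP in the gas phase is 2.6 kcal/mol above the minimum at the reactant end of the path, with Si2-C9 at 2.61 Å (bond order 0.06), Si2-C6 at 1.95 Å (0.76).

Where does the transition state lie? The transition state lies at 58% of the stretch of the path in which the bonds change. The two silicon bonds at that spot are the thing to read next. At 58% of the stretch of the path in which the bonds change the electronic energy at B3LYP-D3(BJ)/def2-SVP in the gas phase is 17.4 kcal/mol above the minimum at the reactant end of the path, with Si2-C9 at 2.15 Å (bond order 0.42), Si2-C6 at 2.20 Å (0.37).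

How high is that spot? The climb comes out as a 17.4 kcal/mol barrier in electronic energy above the minimum at the reactant end of the path at B3LYP-D3(BJ)/def2-SVP in the gas phase. Beside it stands a 14.7 kcal/mol barrier in electronic energy above the minimum at the reactant end of the path at ωB97M-V/def2-TZVP//B3LYP-D3(BJ)/def2-SVP in the gas phase. On the height of the climb, the blind forecast of 18.0 kcal/mol for the barrier in electronic energy above the minimum at the reactant end of the path at B3LYP-D3(BJ)/def2-SVP in the gas phase was 0.6 kcal/mol too high, which counts as a hit. Position on the path: the blind forecast that the transition state would be late does not hold: judged by how far the bond changes have come, the transition state is central.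

Do the two silicon bonds change together or one after the other? Si2-C6 reaches half of its change at 54% of the stretch of the path in which the bonds change. Si2-C9 reaches half of its change at 54% of that stretch. Si2-C6 and Si2-C9 are about equally far along at the transition state. The blind forecast that Si2-C6 would change before Si2-C9 along the path stays open: the calculation does not settle it. The forecast that the path would run in one stage holds: the path has a single stage.

Past the saddle point, the same two distances are again the ones to read. At 76% of the stretch of the path in which the bonds change the electronic energy at B3LYP-D3(BJ)/def2-SVP in the gas phase is 14.5 kcal/mol above the minimum at the reactant end of the path, with Si2-C9 at 2.02 Å (bond order 0.61), Si2-C6 at 2.37 Å (0.17). The point at 76% of that stretch is not the path's end: its energy stands 6.1 kcal/mol above the minimum at the product end of the path. The step as a whole carries an 8.4 kcal/mol reaction energy in electronic energy between the minima at the two ends of the path at B3LYP-D3(BJ)/def2-SVP in the gas phase.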